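`N/[CH:3]=[CH:7]\C[C:2](=O)[O:5]O>>N[CH:3]([O:5]O)[CH:7]1C[C:2]1=O` Of the atoms of the peroxy acid group and of the enamine double bond, whose charge turns more negative than any other on the way to the transition state? As drawn, the reactant is an open chain: an amino group on a carbon-carbon double bond, a methylene group, and a peroxy acid group. The product is a cyclopropanone that bears a carbon with an amino and a hydroperoxy group. C2-C7 and C3-O5 form, C2-O5 breaks, and the reacting atoms form a ring of four at the transition state.

Atom by atom, the IAO charge, at B3LYP-D3(BJ)/def2-SVP, in e at the reactant end of the path, then at the transition state, then at the product end: C2 0.53, 0.44, 0.40; O5 -0.18, -0.32, -0.25; C3 -0.02, 0.16, 0.19; C7 -0.25, -0.25, -0.20. O5 is the peroxy oxygen bonded to the carbonyl carbon in the reactant and to the hydroxyl oxygen on both sides of the drawing; among the labelled atoms O5 has become more negative by 0.14 e on the way to the transition state, more than any other. C3 is the alkene carbon that bears the amino group, and the largest shift toward positive charge among the labelled atoms on the way to the transition state is C3's: 0.18 e.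

Again reactant end, transition state, product end of the path: the Wiberg orders (IAO basis, at B3LYP-D3(BJ)/def2-SVP) of the bonds that change: C2-C7 0.03, 0.71, 0.96; C3-O5 0.00, 0.31, 0.90; C2-O5 1.00, 0.44, 0.00; C3-C7 1.77, 1.13, 0.96. C2-C7 joins the carbonyl carbon to the alkene carbon next to the methylene group and closes the three-membered ring of the product, whereas C3-O5 attaches the hydroperoxy group to the carbon next to nitrogen; at the transition state C2-C7, which forms, has gone through 73% of its change in bond order, the most among the bonds that form or break, and C3-O5, which forms, through 34%, the least. In the mode that belongs to the single imaginary frequency of 462i cm-1 at the transition state, C3-O5 has the largest share of the stretching of the three forming and breaking bonds: 51%. Added up over the changing bonds that end at one atom, the Wiberg orders at the reactant end of the path, at the transition state and at the product end come to: O5 (C3-O5 and C2-O5): 1.00, 0.75, 0.90, lowest at the transition state; C3 (C3-O5 and C3-C7): 1.77, 1.44, 1.86, lowest at the transition state. For this migration of the hydroperoxy group from C2 to C3, the computed path shows a barrier of 65.9 kcal/mol in electronic energy above the minimum at the reactant end of the path at ωB97M-V/def2-TZVP//B3LYP-D3(BJ)/def2-SVP in the gas phase.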